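What has to change in the bonds of `C/[N:9]=[CH:4]/[CH:2]=[CH:6]\[O:3][C:5](=O)c1ccc(C#N)cc1>>C[N:9](/[CH:4]=[CH:2]\[CH:6]=[O:3])[C:5](=O)c1ccc(C#N)cc1`?

The bond N9-C5 has to be made and the bond O3-C5 has to be broken. As drawn, from left to right, this step is a 1,5-shift of an acyl group from oxygen to nitrogen.

Let us read the reactant carefully. It is an enol ester that also holds an imine. C5 is the carbonyl carbon of the ester: it carries a doubly bonded oxygen and a benzene ring, and that ring has a cyano group para to the point where C5 is attached. O3 joins C5 to C6. Along the chain from O3, C6 bears one hydrogen and is double-bonded to C2, C2 bears one hydrogen and is single-bonded to C4, and C4 bears one hydrogen and is double-bonded to N9. N9 has two neighbours, C4 and a methyl group. The drawing puts C4 and O3 on the same side of the C2-C6 double bond, and the methyl group and C2 on opposite sides of the N9-C4 double bond.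

Now the product. C5 passes from O3 to N9. N9-C4 drops to a single bond, C4-C2 rises to a double bond, C2-C6 drops to a single bond, and C6-O3 rises to a double bond. N9 carries three groups in the product, the methyl group, C5 and C4, and it is the nitrogen of an amide. C6 and O3 form an aldehyde group at the end of the chain. The drawing puts N9 and C6 on the same side of the C4-C2 double bond.

The level is B3LYP-D3(BJ)/def2-SVP throughout, and the kind of energy is electronic; the geometries are those optimised in the gas phase, and a solvent model enters by single-point energies on them; the zero of every barrier is the reactant at its lowest located minimum. This step has a barrier of 11.4 kcal/mol in the gas phase and one of 10.1 kcal/mol in a conductor-like polarizable continuum model of toluene, and the shift is -1.3 kcal/mol. Across the 155 steps counted in this class, the shift of the barrier has -0.9 kcal/mol as its median and -1.5 kcal/mol to -0.2 kcal/mol as the span of eight in ten; this step, itself counted, lies within that span. If a further step of this class is in question, the class's rule gives that step's barrier in the conductor-like model of toluene as the one in the gas phase less 0.9 kcal/mol; the margin on that is 0.7 kcal/mol (so far does the span reach from its median); what the margin covers is the shift's spread among the counted steps, not a model's error; at 0.7 kcal/mol the margin is over half of the median's 0.9 kcal/mol: the rule says which way the barrier shifts rather than how far. For the step at hand, 11.4 kcal/mol less 0.9 kcal/mol gives 10.5 kcal/mol, while the conductor-like model of toluene gives 10.1 kcal/mol, a distance of 0.4 kcal/mol, inside the margin; without the 0.9 kcal/mol of the rule the gap is 1.3 kcal/mol.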